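Start with the frontier orbitals of the two molecules: partner A is `O=[C:6]=[C:9](Cl)Cl`, which bears C6 and C9, and partner B is `C[Si](C)(C)[C:1]#[C:5]S(C)(=O)=O`, which bears C1 and C5. The calculation places the HOMO of partner A at -6.5 eV at B3LYP-D3(BJ)/def2-SVP and the LUMO of partner A at -2.6 eV at B3LYP-D3(BJ)/def2-SVP. For the second molecule it places the HOMO of partner B at -7.7 eV at B3LYP-D3(BJ)/def2-SVP and the LUMO of partner B at -1.0 eV at B3LYP-D3(BJ)/def2-SVP. Which filled orbital stands nearer to the empty orbital of the other molecule? The gap from the HOMO of partner A to the LUMO of partner B at B3LYP-D3(BJ)/def2-SVP, 5.5 eV, is larger than the gap from the HOMO of partner B to the LUMO of partner A at B3LYP-D3(BJ)/def2-SVP, 5.1 eV.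

With the orbitals in hand, here is the step as drawn: `O=[C:6]=[C:9](Cl)Cl.C[Si](C)(C)[C:1]#[C:5]S(C)(=O)=O>>C[Si](C)(C)[C:1]1=[C:5](S(C)(=O)=O)[C:9](Cl)(Cl)[C:6]1=O`. The step drawn here, read from left to right, is a [2+2] cycloaddition of a ketene with an alkyne to a cyclobutenone. A second start with the sulfonyl group turned by a quarter turn about its bond to the alkyne carbon fell back into the same saddle point (b3lyp-d3bj with def2-svp), so no second one was found, and only this one turn was tried.

What do the drawn structures ask for? Two bonds form, C9-C5 and C6-C1. In partner A, C6 carries the oxygen and C9 carries the two chlorine atoms. In partner B, C1 carries the trimethylsilyl group and C5 carries the methylsulfonyl group. C9-C6 drops to a single bond. C1-C5, drawn triple in partner B, is drawn double in the product. The product holds a four-membered ring.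

Do the two new bonds form at one pace, or does one of them come on ahead of the other? By bond order is meant the Wiberg bond order in the IAO basis, by charge the IAO charge, at B3LYP-D3(BJ)/def2-SVP. The optimised structure has C9-C5 at 2.63 Å and C6-C1 at 1.70 Å at the transition state. At the transition state, C6-C1 is further along than C9-C5. C9-C5 stands at 16% of its change in bond order at the transition state, and C6-C1 stands at 59% of its change in bond order. The motion across the saddle point is a single imaginary frequency of 64i cm-1. Of the stretching of the two forming bonds in the imaginary mode, C6-C1 makes up 68%.

What has become of the two multiple bonds of the reactants at this point? They appear as C9-C6 with a bond order of 1.36 at the transition state and C1-C5 with a bond order of 2.21.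

How does charge sit on the reacting carbons? For the carbon that carries the oxygen, the two ends of the comparison are a charge of 0.40 e on C6 at the reactant end of the path, then a charge of 0.31 e on C6 at the transition state. For the alkyne carbon that carries the sulfonyl group, the pair is a charge of -0.33 e on C5 at the reactant end of the path, then a charge of -0.21 e on C5 at the transition state.

Where does the saddle point lie between the two ends of the path? The two forming bonds have made 37% of their change in bond order on average, and the saddle point is early.

How high is it, and where does the step end? Energies are given in free energy (harmonic, 1 atm) at ωB97M-V/def2-TZVP//B3LYP-D3(BJ)/def2-SVP in the gas phase and a barrier is counted from the complex of the two partners, unless something else is named. The climb comes out as a barrier of 22.7 kcal/mol at ωB97M-V/def2-TZVP//B3LYP-D3(BJ)/def2-SVP in the gas phase, in free energy (harmonic, 1 atm), above the complex of the two partners. The step closes with a -41.8 kcal/mol reaction energy at ωB97M-V/def2-TZVP//B3LYP-D3(BJ)/def2-SVP in the gas phase, in free energy (harmonic, 1 atm), between the minima at the two ends of the path.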